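`O=[S@@:2]1[CH2:7][CH:5]=[CH:8][C@H:1](c2ncco2)[O:3]1>>O=[S:2]=[O:3].c1coc(/[CH:1]=[CH:8]/[CH:5]=[CH2:7])n1` and `O=[N+]([O-])c1cccc([C@H:1]2[CH:8]=[CH:5][CH2:7][S@@:2](=O)[O:3]2)c1>>O=[N+]([O-])c1cccc(/[CH:1]=[CH:8]/[CH:5]=[CH2:7])c1.O=[S:2]=[O:3]`.

The two reactions shown share their class: either one, taken from left to right as drawn, is a retro-hetero-Diels-Alder loss of sulfur dioxide from a sultine to a diene.

Both reactions start from the same ring and end with the same small molecule. On the left-hand side stands one molecule, a six-membered sultine ring made of S2, C7, C5, C8, C1 and O3: S2 carries an extra oxygen outside the ring and is bonded to the methylene carbon C7 and to the ring oxygen O3, C5 and C8 are joined by a double bond, and C1 closes the ring to O3. On the right-hand side stand two separate molecules: sulfur dioxide, made of S2, O3 and that extra oxygen, and an open-chain diene running C1, C8, C5, C7, with C7 as its methylene end.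

Two bonds break in both reactions: C7-S2 and C1-O3. C7-C5 rises to a double bond, and so does C8-C1. O3-S2 rises to a double bond as well. C5-C8 drops to a single bond.

The one group that changes sits on C1. The oxazol-2-yl member carries a five-membered ring holding oxygen and nitrogen, bonded to C1 through the ring carbon between those two atoms. The 3-nitrophenyl member carries a benzene ring bonded to C1 through one ring carbon, and its nitro group stands further off, with ring atoms between it and C1. On both sides the group is bonded directly to an atom whose bonds change: on the left-hand side to the ring carbon bearing O3, on the right-hand side to the end carbon of the diene.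

Reaction energies are ranked with their signs, the more negative being the lower, and not ranked at 1.0 kcal/mol or less apart; the four numbers rest on the structures optimised at B3LYP-D3(BJ)/def2-SVP; a reaction energy is, for both members, the difference between the separate, relaxed molecules of the two sides, left-hand side subtracted from right-hand side; gas phase and electronic energy are common to the four reaction energies.

At M06-2X/def2-TZVP the oxazol-2-yl member shows a reaction energy of 3.0 kcal/mol, the 3-nitrophenyl member one of 6.5 kcal/mol: a difference of 3.5 kcal/mol, and the oxazol-2-yl member lies lower.

The oxazol-2-yl member has a reaction energy of 1.9 kcal/mol at ωB97M-V/def2-TZVP, the 3-nitrophenyl member one of 5.5 kcal/mol; the difference comes to 3.6 kcal/mol, and the lower value belongs to the oxazol-2-yl member.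

The difference, the 3-nitrophenyl member's reaction energy less the oxazol-2-yl member's, is itself a reaction energy: that of a formal exchange, the 3-nitrophenyl member's reaction run forwards and the oxazol-2-yl member's run backwards.

Putting ωB97M-V/def2-TZVP in place of M06-2X/def2-TZVP shifts the oxazol-2-yl member's reaction energy by -1.1 kcal/mol and the 3-nitrophenyl member's by -1.0 kcal/mol; the difference was +3.5 kcal/mol and becomes +3.6 kcal/mol: a change of 0.1 kcal/mol.

The count for this class covers 240 pairs built from 221 reactions: 0.2 kcal/mol is the median size of a difference's change, 1.9 kcal/mol that of a reaction energy's shift; in eight pairs out of ten the change is 0.7 kcal/mol or less; ranking is possible at M06-2X/def2-TZVP for 108 pairs: at ωB97M-V/def2-TZVP the ranking comes out the same in 101, opposite in none, too close to call in 7; this pair is part of that count.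

In the case of one more pair from this class, estimate the difference at ωB97M-V/def2-TZVP by the one at M06-2X/def2-TZVP; eight times out of ten the two lie within 0.7 kcal/mol; in 101 of the 108 ranked pairs the lower member stays the same; for a single reaction energy the median shift is 1.9 kcal/mol, two times the difference's 0.2 kcal/mol or more; the 0.7 kcal/mol reflects how the differences scatter, not how accurate either level is.

This pair: a change of 0.1 kcal/mol in the difference, within the 0.7 kcal/mol that covers eight pairs in ten; the ranking is the same both times: the oxazol-2-yl member lies lower at M06-2X/def2-TZVP and at ωB97M-V/def2-TZVP.

How often such an estimate holds was counted on some computed cases of the class; for further cases it may hold less often.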